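`C=C(Cc1ccccc1)/[CH:8]=[CH:9]\[CH:4]=[CH:3]/[CH3:5]`

Let us begin with what the drawing gives us. C8 carries a substituent carbon, and that carbon holds a terminal methylene group and a benzyl group. Next to C8 stands C9, joined to it by a double bond. C9 is joined by a single bond to C4, and C4 by a double bond to C3. C3 carries C5, a methyl carbon, and one of the hydrogens on C5 we call H5. C8, C9, C4 and C3 each have one hydrogen as drawn. We write the whole thing out on the board: `C=C(Cc1ccccc1)/[CH:8]=[CH:9]\[CH:4]=[CH:3]/[CH3:5]>>C=C(Cc1ccccc1)[CH2:8]/[CH:9]=[CH:4]\[CH:3]=[CH2:5]`

As drawn, from left to right, this step is a [1,5]-sigmatropic hydrogen shift.

Now we read the drawing bond by bond. H5-C8 forms and H5-C5 breaks. C5-C3 rises to a double bond, C4-C9 rises to a double bond, C3-C4 drops to a single bond, and C9-C8 drops to a single bond. On the right-hand side, then, C8 has two hydrogens and C5 is a methylene end. The benzyl group and the terminal methylene group keep their drawn bonds on both sides of the arrow.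

That is what the drawing can tell us, and from here we follow the atoms along the path. We fix two conventions on the board. Barriers are counted from the minimum at the reactant end of the path; unless something else is named they are given in electronic energy, in the gas phase, at B3LYP-D3(BJ)/def2-SVP. Bond orders are Wiberg bond orders in the IAO basis.

We look at H5 between C5 and C8, and in the calculation at 26% of the stretch of the path in which the bonds change the electronic energy at B3LYP-D3(BJ)/def2-SVP in the gas phase is 23.6 kcal/mol above the minimum at the reactant end of the path, with H5-C8 at 1.86 Å (bond order 0.10), H5-C5 at 1.13 Å (0.82).

Where on this stretch does the transition state lie? The transition state comes at 53% of the stretch of the path in which the bonds change. Judged by how far the bond changes have come, the transition state is central.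

How high does it stand? The calculation gives a 34.1 kcal/mol barrier in electronic energy above the minimum at the reactant end of the path at B3LYP-D3(BJ)/def2-SVP in the gas phase. Right beside it we write a 37.4 kcal/mol barrier in electronic energy above the minimum at the reactant end of the path at ωB97M-V/def2-TZVP//B3LYP-D3(BJ)/def2-SVP in the gas phase.

Do H5-C5 and H5-C8 change together, or one after the other? Along the path H5-C5 and H5-C8 change together. We mark each of them on the board: H5-C5 is half changed at 52% of the stretch of the path in which the bonds change, and H5-C8 is half changed at 54% of that stretch.

Then we look again at H5 between C8 and C5, where at 96% of the stretch of the path in which the bonds change the electronic energy at B3LYP-D3(BJ)/def2-SVP in the gas phase is 15.3 kcal/mol above the minimum at the reactant end of the path, with H5-C8 at 1.12 Å (bond order 0.86), H5-C5 at 2.02 Å (0.05). At 96% of that stretch the path is not yet at its end: the energy there lies 12.3 kcal/mol above the minimum at the product end of the path. Computed for the whole step is a reaction energy of 3.0 kcal/mol in electronic energy between the minima at the two ends of the path at B3LYP-D3(BJ)/def2-SVP in the gas phase.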